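Bonds to break in `N#CC[C@H:2]1[CH2:5][C:1](=O)[O:7]1>>N#CC[CH:2]=[CH2:5].O=[C:1]=[O:7]`: C5-C1 and C2-O7. As drawn, from left to right, this step is a loss of carbon dioxide from a beta-lactone ([2+2] cycloreversion to an alkene).

Left side is one molecule, `N#CC[C@H:2]1[CH2:5][C:1](=O)[O:7]1`. Its ring has four atoms, three carbons and one oxygen. C1 is the carbonyl carbon, bonded to C5 and O7 and carrying a carbonyl oxygen with no label. C5 is a methylene. C2 carries one hydrogen and a cyanomethyl group and is the stereocentre as drawn. O7 is the ring oxygen, linking C2 to C1.

Right side is two separate molecules. `N#CC[CH:2]=[CH2:5]` is a terminal alkene: C5-C2 rises to a double bond, with C5 as the methylene end and the cyanomethyl group on C2. `O=[C:1]=[O:7]` is carbon dioxide: O7-C1 rises to a double bond, and C1 keeps its double bond to the unlabelled oxygen.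

By reaction energy is meant the difference between the separate, relaxed molecules of the two sides; the energies are electronic, in the gas phase; only the level of the energy changes: the geometries are those of B3LYP-D3(BJ)/def2-SVP. This step's reaction energy is -12.2 kcal/mol at B3LYP/def2-SVP and -9.2 kcal/mol at B3LYP-D3(BJ)/def2-SVP, a shift of +3.0 kcal/mol. Over 172 counted steps of this class, the same change of level shifts the reaction energy by +4.2 kcal/mol in the median, by +3.4 kcal/mol to +4.8 kcal/mol in eight of ten; among those counted, this step lies under that span. For a further step of this class, its reaction energy at B3LYP/def2-SVP plus 4.2 kcal/mol stands for the one at B3LYP-D3(BJ)/def2-SVP, with a margin of 0.8 kcal/mol, that span's farthest reach from its median; the margin tells how well the one level can stand in for the other in this class, not how accurate either is. This step by the rule: -12.2 kcal/mol plus 4.2 kcal/mol comes to -8.0 kcal/mol, where B3LYP-D3(BJ)/def2-SVP gives -9.2 kcal/mol; the difference, 1.2 kcal/mol, is outside the margin.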